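What does this acetate have to pay when it has only its own atoms to work with?

Here is the step as drawn: `C[C:2](=[O:1])[O:8][C@@H:9](C)[C@@H:3](C)N1CCC(c2cc(-c3ccncc3)c(-c3ccc(F)cc3)[nH]2)CC1>>C[C:2]([OH:1])=[O:8].C/[CH:9]=[C:3](/C)N1CCC(c2cc(-c3ccncc3)c(-c3ccc(F)cc3)[nH]2)CC1`. In kind, the step is a loss of acetic acid from an acetate.

Take the left side. The acetate oxygen O8 is bonded to C9, which carries a methyl group. Its neighbour C3 carries a methyl group, H3 and the nitrogen of a six-membered ring. At the carbon across from that nitrogen, the ring bears a pyrrole with a pyridine ring and a fluorophenyl ring on it.

Now read across the arrow. O1-H3 forms, while O8-C9 and C3-H3 break. C2-O1 becomes single, C2-O8 turns into a double bond, and C9-C3 becomes a double bond. No other molecule appears on the left, so the acetate has to take H3 itself. O1, the carbonyl oxygen on the left, carries H3 on the right. There, the ring nitrogen is bonded to C3 of the new double bond, and C9 keeps its methyl group.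

How far has O8 moved from C9 in the transition state, and does H3 stand closer to C3 or to O1? For the left-hand structure, the calculation gives O8-C9 measuring 1.45 Å in the path's first minimum and C3-H3 measuring 1.09 Å at the path's start. The three reacting bonds show lengths of 1.38 Å for O1-H3 and 2.09 Å for O8-C9 and 1.27 Å for C3-H3 at the saddle. The acetic acid on the right has O1-H3 at 0.98 Å at the path's product end.

Now for the bonding itself: the Wiberg bond orders are those of GFN2-xTB. How much bonding do the three reacting bonds carry at the saddle point? They come out with O1-H3 with a bond order of 0.31 at the saddle point, O8-C9 with a bond order of 0.26 and C3-H3 with a bond order of 0.48. And what about the bonds around C2 and the bond between C9 and C3? Those show C2-O1 with a bond order of 1.41, C2-O8 with a bond order of 1.50 and C9-C3 with a bond order of 1.33.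

That leaves the price.

The origin of the energies and coordinates is OrbMol v2, which is a neural network potential. The potential approximates ωB97M-V with def2-TZVPD. A small network taught on like steps at the potential's target DFT level adjusted the electronic energies and left the geometries unchanged. Here, the scale is gas-phase electronic energy, from the reactant-side minimum. The price for this acetate is a barrier that comes to 48.4 kcal/mol. And how do the two sides of the arrow compare? The computation yields an energy change of 6.8 kcal/mol from the first minimum to the last, the products staying together as one complex. The path began from a single initial conformer. Zero-point energy is not part of the electronic energies, while a hydrogen moves in this step.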